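`C[C:6]([C:4]([NH:3][c:1]1nc(C(C)(C)C)n(n1)-c1ccc(F)cc1)=[O:5])(NC(c1ccc(cc1)F)=O)C`

You asked what moves in this amide, and the place to begin is what stays put: the triazole ring with its tert-butyl group and its fluorophenyl group, the quaternary carbon C6 with its pair of methyl groups, and the fluorobenzoyl amide tail all appear unchanged on both sides of the step: `C[C:6]([C:4]([NH:3][c:1]1nc(C(C)(C)C)n(n1)-c1ccc(F)cc1)=[O:5])(NC(c1ccc(cc1)F)=O)C`

No bond forms or breaks: this is a rotation about the bond from carbon to nitrogen of an N-aryl amide. The moving part is C4-N3, the link between the carbonyl carbon C4 and the amide nitrogen N3. Geometries and energies were produced by the neural network potential OrbMol v2. On the carbonyl side of that link, C4 carries O5 and C6. On the nitrogen side, N3 carries H3 and the ring carbon C1, which stands between a pair of ring nitrogens. The aromatic ring therefore hangs directly on the turning nitrogen, and the heavily branched C6 hangs directly on the turning carbon.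

The drawing leaves several things open. Which group faces O5 at each end of the turn? What shape do the groups on N3 take halfway round? Does the nitrogen keep its geometry, and what becomes of the bonds at C4? What does the whole turn cost?

Start with the sides, then follow the torsions at the outset, at the top and at the finish. C1 and H3 trade places: C1 is on the side of O5 at the outset, H3 at the finish. The torsion angle O5-C4-N3-H3 is about 160° at the outset, 72° at the top and about 10° at the finish. The torsion O5-C4-N3-C1 is about 5° at the outset, -62° at the top and about -170° at the finish. At the top both groups on N3 lean toward O5, one on each face of the carbonyl plane.

Now look beyond those torsions, at the ring and at the atoms around the axis. N3-C1 turns as well on the way. C4-N3 reads 1.44 Å at the top, against 1.37 Å at the outset and 1.37 Å at the finish. At the top the total of the bond angles around N3 comes to about 345°; it is 355° at the outset and 360° at the finish. C4-O5 passes from 1.21 Å at the outset to 1.20 Å at the top and to 1.21 Å at the finish. At the outset C4-C6 is 1.55 Å, at the top 1.54 Å, at the finish 1.55 Å.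

That leaves the cost, and the scale comes first. Counting starts at the starting form, in gas-phase electronic energy. The turn takes a climb of 9.5 kcal/mol to the saddle point. The path started from one starting conformer. The end lies 2.1 kcal/mol above the start. The finish then faces 7.4 kcal/mol for the reverse step. The potential imitates ωB97M-V in def2-TZVPD. One further route starts from this same drawing and passes through the other face of the nitrogen. Only one of the two ways over the top was calculated.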